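`C[C:5]#[N+:2][O-:4].FC(F)(F)Oc1cccc([CH:1]=[O:9])c1`

What does a methyl group on C5 do to this ring closure, compared with plain hydrogen in that position?

Begin with the ring of atoms in which the bonds change, drawn here for the methyl member: `C[C:5]#[N+:2][O-:4].FC(F)(F)Oc1cccc([CH:1]=[O:9])c1>>C[C:5]1=[N:2][O:4][C@H:1](c2cccc(OC(F)(F)F)c2)[O:9]1`. Walk round it and you pass C5, N2, O4, C1 and O9, a ring of five atoms at the transition state. C5-O9 forms and O4-C1 forms in the same step. Meanwhile O9-C1 drops to a single bond, and C5-N2 goes from triple as drawn to double as drawn. The formal charges on N2 and O4 are gone from the drawn product. The hydrogen member starts from `C#[N+][O-]` and undergoes the same bond changes, and the aldehyde `O=Cc1cccc(OC(F)(F)F)c1` is the same molecule in both reactions, trifluoromethoxy group included.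

The one change therefore sits directly on a reacting atom: C5 gains a bond in this step, and the methyl group or the hydrogen is attached to it. Several things are open. How high is the barrier in each member? What charge sits on the two ends of C5-O9? Which of the two new bonds has come further, and how evenly do the bonds change?

Take the barrier. Energies are given in electronic energy at ωB97M-V/def2-TZVP//B3LYP-D3(BJ)/def2-SVP in the gas phase and a barrier is counted from the complex of the two partners, unless something else is named. With that convention in place, from the hydrogen member to the methyl member the barrier in electronic energy above the complex of the two partners at ωB97M-V/def2-TZVP//B3LYP-D3(BJ)/def2-SVP in the gas phase goes down by 3.4 kcal/mol, from 21.0 kcal/mol to 17.6 kcal/mol.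

Now look at the two transition states. By bond order is meant the Wiberg bond order in the IAO basis, by charge the IAO charge, at B3LYP-D3(BJ)/def2-SVP. Start at the atom that carries the change, C5, one end of C5-O9. The charge on C5 at the transition state of the methyl member, 0.18 e, is more positive than that at the transition state of the hydrogen member, 0.00 e. At the other end of that bond, the methyl member shows -0.42 e on O9 at the transition state of the methyl member, and the hydrogen member shows -0.40 e on O9 at the transition state of the hydrogen member.

The next bond to ask about is O4-C1, which stands opposite C5 in the ring. The two members are about the same in the mean share of their change in bond order that the two forming bonds have made, the charge on O4 and the charge on C1, all at the transition state.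

How do the two new bonds stand against each other? In the calculation, C5-O9 and O4-C1 are about equally far along at the transition state of the methyl member. And how evenly do the bonds change in each member? The synchronicity at the transition state of the hydrogen member, 0.90, is smaller than that at the transition state of the methyl member, 0.98.

Where on the path do the two saddle points lie? The transition state is early in both members.

Where does the step end? The reaction energy in electronic energy between the minima at the two ends of the path at ωB97M-V/def2-TZVP//B3LYP-D3(BJ)/def2-SVP in the gas phase for the hydrogen member, -29.7 kcal/mol, is higher than that for the methyl member, -31.1 kcal/mol.

One more pair of barriers remains for you to read side by side with the first pair. The hydrogen member has a barrier of 20.4 kcal/mol in electronic energy above the complex of the two partners at B3LYP-D3(BJ)/def2-SVP in the gas phase for the hydrogen member. The methyl member has a barrier of 18.0 kcal/mol in electronic energy above the complex of the two partners at B3LYP-D3(BJ)/def2-SVP in the gas phase for the methyl member.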